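Here is the step I am stuck on, `[c:3]1(nc(n[c:7]([cH:9]1)NCc1ccccc1)N)/[CH:6]=[CH:1]/C1=C(CCCC1(C)C)C.[CH3:5]>>C(N[C:7]1N=C(N=[C:3](/[CH:6]=[CH:1]/C2=C(CCCC2(C)C)C)[C@H:9]1[CH3:5])N)c1ccccc1`: how high is its barrier, and how long is the new bond at the saddle point?

The forecaster thought that the new bond at C9 would cost the ring part of its aromatic character, and that the new sigma bond and delocalisation of the radical would offset that cost. The step is an addition of a small carbon radical to a ring carbon of a six-membered aromatic ring.

Let us read the structures slowly. C9 is the ring carbon that bears hydrogen, and it stands between C3 and C7. C3 carries the alkenyl chain, and C7 carries the benzylamino group. The methyl carbon C5 bonds to C9, and the drawing of the product gives C9 four single bonds.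

Now follow the reasoning from those structures. The forecaster reasoned that addition at C9 would place spin on C3, on C7 and on the ring carbon between the two nitrogens. It expected the benzylamino nitrogen to stabilise the spin at C7. It also expected the amino group to stabilise the spin on the carbon between the ring nitrogens. The forecaster reasoned that spin at C3 could spread into the chain through C6 and C1. It judged that this extended conjugation should lower the barrier relative to a simple arene. It thought the methyl radical would get little polar help at C9.

For the height, the forecaster assumed methyl addition to an unsubstituted ring as its yardstick. It expected this substrate to come in below that yardstick because of the radical stabilisation. It expected only part of that stabilisation to be felt at the saddle point. For the length, the forecaster reasoned that an exothermic step should have an early transition state with a long forming bond. It expected C9-C5 to be slightly longer there than for a less stabilised ring.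

Keep those two targets in mind, a height and a length. Now to the calculation: gas-phase electronic energy is meant, measured from the separate molecules. A neural network potential named OrbMol v2 produced both energies and geometries.

On the height, the computation returns a barrier of 4.9 kcal/mol. The blind forecast of 7.5 kcal/mol for the barrier lay 2.6 kcal/mol too high. The step as a whole comes with a reaction energy that comes to -29.6 kcal/mol between the separated, relaxed molecules of both sides. A single starting conformer lies behind the barrier.

Next, set three pictures side by side for each neighbouring bond: reactant, saddle point, product. Inside the ring we find C3-C9 at 1.38 Å at the path's start, C3-C9 measuring 1.40 Å in the transition structure and C3-C9 measuring 1.51 Å in the path's last minimum. On the other side of C9 stand C9-C7 measuring 1.40 Å at the start of the path, C9-C7 measuring 1.43 Å at the saddle and C9-C7 measuring 1.51 Å at the product end. Out in the chain, the double bond has C1-C6 of length 1.34 Å at the path's start, C1-C6 measuring 1.34 Å in the transition state and C1-C6 measuring 1.38 Å at the product end.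

That leaves the new bond, with C9-C5 at 1.54 Å at the product end. The picture that answers your second question has C9-C5 of length 2.28 Å at the saddle point. The forecast of 2.32 Å for C9-C5 proved 0.04 Å too long. The potential mimics ωB97M-V/def2-TZVPD. To match DFT on steps of this kind, the energy of the separated reactants was raised by four tenths of a kcal/mol.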